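Start with the groups at the reacting atoms, as you can read them in the drawing: `CCC(=O)[N-:4][N+:8](C)=[CH2:3].CO[CH:9]=[CH2:7]>>CCC(=O)[N:4]1[N:8](C)[CH2:3][CH2:7][C@@H:9]1OC`. As drawn, from left to right, this step is a 1,3-dipolar cycloaddition of an azomethine imine to an alkene. What sits on the left-hand molecule? N4 carries the formal negative charge and a propanoyl group, attached through its carbonyl carbon. N8 carries the formal positive charge and a methyl group, and a double bond joins it to C3, a methylene end. And the alkene? It is methyl vinyl ether: C9 bears the methoxy group and one hydrogen, and C7 is the methylene end. Which bonds change? C3-C7 forms and joins the two methylene ends. N4-C9 forms and joins the acylated nitrogen to the alkene. C3-N8 drops to a single bond, and C7-C9 drops to a single bond. What do you get? A saturated five-membered ring of two adjacent nitrogens and three carbons, with both formal charges gone. In the product, C9 is a stereocentre, drawn with one configuration. Every structure stays as optimised in the gas phase; a solvent model changes the energy alone; the barriers told here are electronic energies, all at B3LYP-D3(BJ)/def2-SVP; every barrier is taken from the separated molecules. This step's numbers are for its exo transition state, which lies above the endo one. From the gas phase to a conductor-like polarizable continuum model of toluene this step's barrier goes from 5.3 kcal/mol to 6.1 kcal/mol, a shift of +0.8 kcal/mol with the change of medium. Looking at all 222 counted steps of this class, eight of ten shifts lie from +0.8 kcal/mol to +2.6 kcal/mol, around a median of +1.6 kcal/mol; this step belongs to those counted and lies at the lower edge of that span. When a further step of the class is taken up, the estimate of the barrier in the conductor-like model of toluene is the value in the gas phase plus 1.6 kcal/mol, plus or minus 1.0 kcal/mol, the farthest that the span runs from its median; that margin is on the change of medium alone; with 1.0 kcal/mol of margin on 1.6 kcal/mol, eight cases of ten share the sign of the shift, while its size runs from +0.8 kcal/mol to +2.6 kcal/mol. For the step at hand, 5.3 kcal/mol plus 1.6 kcal/mol gives 6.9 kcal/mol; the calculation in the conductor-like model of toluene gives 6.1 kcal/mol, so that 0.8 kcal/mol lies between the two, inside the margin; the barrier in the gas phase, left as it is, lies just as far from the value computed in the conductor-like model of toluene, 0.8 kcal/mol.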